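Bonds to make and break, read off the drawing: `c1ccc(C[N+:1]([CH-:9][CH:4]=[CH2:2])=[CH2:8])cc1>>c1ccc(C[N:1]2[CH:9]=[CH:4][CH2:2][CH2:8]2)cc1`. C8-C2 forms, and that is the one new bond; no bond breaks. C9-C4 rises to a double bond. N1-C8 drops to a single bond. C4-C2 drops to a single bond as well.

The step drawn here, read from left to right, is a 1,5-electrocyclisation of a C-vinyl azomethine ylide.

Reading the left side, `[CH2:2]=[CH:4][CH-:9][N+:1](=[CH2:8])Cc1ccccc1`, carefully: a benzyl group sits on N1, and N1 bears the formal plus charge. N1 has a double bond to the methylene carbon C8 and a single bond to C9, the carbon with the formal minus charge. C9 is joined to C4, and C4 has a double bond to the terminal methylene carbon C2. So the chain runs C8, N1, C9, C4, C2, five atoms in all, and its two ends are the atoms that join. On the right side, `[CH:4]1=[CH:9][N:1](Cc2ccccc2)[CH2:8][CH2:2]1`, those five atoms make a five-membered ring, with the benzyl group still on N1 and the one remaining ring double bond between C9 and C4. Both sides are neutral overall; the left side holds two formal charges, the right side none.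

What the drawing leaves open: how high the barrier is, where the transition state lies, how far the bond change has come there, and what energy separates the two ends.

Conventions for these notes: what follows is electronic energy at B3LYP-D3(BJ)/def2-SVP in the gas phase wherever nothing else is named, with each barrier counted from the minimum at the reactant end of the path. Also, by bond order is meant the Wiberg bond order in the IAO basis, by charge the IAO charge.

Now the path, with an eye on C8 and C2: at 25% of the stretch of the path in which the bonds change the electronic energy at B3LYP-D3(BJ)/def2-SVP in the gas phase is 10.8 kcal/mol above the minimum at the reactant end of the path, with C8-C2 at 2.57 Å (bond order 0.35).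

Where does the transition state lie? The transition state comes at 36% of the stretch of the path in which the bonds change.

How high does it stand? The calculation finds a barrier in electronic energy above the minimum at the reactant end of the path at B3LYP-D3(BJ)/def2-SVP in the gas phase that comes to 11.7 kcal/mol. Beside that stands a barrier in electronic energy above the minimum at the reactant end of the path at ωB97M-V/def2-TZVP//B3LYP-D3(BJ)/def2-SVP in the gas phase that comes to 10.3 kcal/mol.

How far has the bond change come at that saddle point? Judged by how far the bond change has come at the transition state, 33% (under 40% early, over 60% late), the transition state is early; the per cent of the stretch says where it lies on the way, which is another measure. Along the path the bonds change in one stage.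

Where along the stretch is C8-C2 midway through its change? C8-C2 reaches half of its change at 49% of the stretch of the path in which the bonds change.

Now C8 and C2 once more: at 76% of the stretch of the path in which the bonds change the electronic energy at B3LYP-D3(BJ)/def2-SVP in the gas phase is 5.5 kcal/mol below the minimum at the reactant end of the path, with C8-C2 at 2.00 Å (bond order 0.86).

The point at 76% of that stretch is not the path's end: its energy stands 31.7 kcal/mol above the minimum at the product end of the path. The step has a reaction energy of -37.2 kcal/mol in electronic energy between the minima at the two ends of the path at B3LYP-D3(BJ)/def2-SVP in the gas phase.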